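`Cc1ccc([C:3](=O)[O:6]/[CH:7]=[CH:9]\[CH:8]=[N:5]\C)cc1>>Cc1ccc([C:3](=O)[N:5](C)/[CH:8]=[CH:9]\[CH:7]=[O:6])cc1`

`C[Si](C)(C)C[C:3](=O)[O:6]/[CH:7]=[CH:9]\[CH:8]=[N:5]\C>>C[Si](C)(C)C[C:3](=O)[N:5](C)/[CH:8]=[CH:9]\[CH:7]=[O:6]`

One class holds both reactions shown: taken from left to right as drawn, either one is a 1,5-shift of an acyl group from oxygen to nitrogen.

Same in both reactions: the five-atom chain O6, C7, C9, C8, N5, the methyl group on N5, and the acyl carbon C3 with its carbonyl oxygen. Left-hand side of each: an ester. C3 is bonded to O6, and O6 sits on C7 at one end of the chain; the other end, N5, is the nitrogen of an imine, with C8 as its carbon. Right-hand side of each: an amide at one end of the same chain and an aldehyde at the other. C3 is bonded to N5 here, and C7 with O6 makes up the aldehyde. Bond by bond as drawn, the same for both reactions: N5-C3 forms and O6-C3 breaks. C8-C9 rises to a double bond, C7-O6 rises to a double bond, N5-C8 drops to a single bond, C9-C7 drops to a single bond. The one group changed is the group on C3. In the 4-methylphenyl member it is a 4-methylphenyl ring, bonded to C3 through a ring carbon. In the (trimethylsilyl)methyl member it is a (trimethylsilyl)methyl group, bonded to C3 through its methylene carbon, with the silicon atom on that carbon. On both sides of each reaction the group sits directly on C3, one of the atoms whose bonds change.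

The reaction energies compared are electronic ones, from the single level B3LYP-D3(BJ)/def2-SVP; right-hand side less left-hand side, taken between the reactant and the product, each at its lowest located minimum: that is either member's reaction energy; lower means further towards the negative; at 1.0 kcal/mol or less apart, two reaction energies are too close to call; structures are not part of the comparison: reactants and products are the gas-phase ones in both media.

The 4-methylphenyl member has a reaction energy of -6.0 kcal/mol in the gas phase, the (trimethylsilyl)methyl member one of -6.1 kcal/mol; with a difference of 0.1 kcal/mol no lower member is named.

In a conductor-like polarizable continuum model of acetonitrile the 4-methylphenyl member shows a reaction energy of -7.3 kcal/mol, the (trimethylsilyl)methyl member one of -9.7 kcal/mol, so that the (trimethylsilyl)methyl member lies 2.4 kcal/mol lower.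

The difference, the (trimethylsilyl)methyl member's reaction energy less the 4-methylphenyl member's, is itself a reaction energy: that of a formal exchange, the (trimethylsilyl)methyl member's reaction run forwards and the 4-methylphenyl member's run backwards.

From the gas phase to the conductor-like model of acetonitrile, -1.3 kcal/mol is the shift of the 4-methylphenyl member's reaction energy and -3.6 kcal/mol that of the (trimethylsilyl)methyl member's; the difference was -0.1 kcal/mol and becomes -2.4 kcal/mol: a change of 2.3 kcal/mol.

For this class the count runs over 168 pairs, which draw on 147 reactions: by size, reaction energies shift by 2.0 kcal/mol in the median and differences change by 1.1 kcal/mol; eight in ten differences change by no more than 2.2 kcal/mol; 107 pairs can be ranked in the gas phase, and in the conductor-like model of acetonitrile the ranking is unchanged in 82, reversed in 2 and lost, as too close, in 23; the pairs counted for the class include this pair.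

If a further pair from the class is to be judged, no correction is applied: the difference in the gas phase is taken over in the conductor-like model of acetonitrile, and eight times out of ten that misses by 2.2 kcal/mol or less; the lower member stays the lower in 82 of 107 pairs that can be ranked; a difference changes by 1.1 kcal/mol in the median, a reaction energy on its own shifts by 2.0 kcal/mol: more, though not twice as much; agreement between the two settings is counted; the accuracy of the continuum model is a separate matter.

Carried over unchanged, this pair's difference would be off by 2.3 kcal/mol, outside the 2.2 kcal/mol allowed; in the gas phase no lower member can be named, while in the conductor-like model of acetonitrile the (trimethylsilyl)methyl member lies lower.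

How often such an estimate holds was counted on some computed cases of the class; for further cases it may hold less often.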